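`CC(C)[C:8]([C:6]1=[C:1]([CH3:5])CCC1)=[O:2]>>CC(C)/[C:8](=[C:6]1\CCC[C:1]1=[CH2:5])[OH:2]`

`c1ccc([C:8]([C:6]2=[C:1]([CH3:5])CCC2)=[O:2])cc1>>c1ccc(/[C:8](=[C:6]2\CCC[C:1]2=[CH2:5])[OH:2])cc1`

Read from left to right, both reactions drawn here are of one class: each is a [1,5] sigmatropic shift of hydrogen from a methyl group, cis to the carbonyl group, to the oxygen of an enone or enal, giving a dienol.

The single change between the two structures is the group on C8: the isopropyl member carries an isopropyl group there, the phenyl member a phenyl ring. Everything else is drawn alike. Each reactant has a five-membered carbon ring with a double bond between C1 and C6. C1 bears the methyl carbon C5, which holds the migrating hydrogen H5. C6 bears the ketone carbon C8, double-bonded to O2. In both reactions the H5-C5 bond breaks and the new H5-O2 bond forms. The double bonds shift along the chain in the same step: C5-C1 rises to a double bond, C1-C6 drops to a single bond, C6-C8 rises to a double bond, and C8-O2 drops to a single bond. The varied group thus stands directly on C8, an atom with two changing bonds, and C8 is next to O2, the atom that receives H5. C8 keeps the same three neighbours from start to end. In each product O2 is a hydroxyl oxygen on C8, C5 is a methylene end on the ring at C1, and the new double bond from C6 to C8 lies outside the ring.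

Every barrier below is computed at B3LYP-D3(BJ)/def2-SVP in the gas phase; a gap is called only where it is larger than 1.0 kcal/mol; the two barriers have the same kind of zero: the reactant at its lowest located minimum; one set of geometries, from B3LYP-D3(BJ)/def2-SVP, serves both kinds of energy, and the harmonic frequencies come from there too; zero-point-corrected means that the zero-point energy of the harmonic vibrations is added to the electronic energy.

The barriers in electronic energy are 29.2 kcal/mol for the isopropyl member and 28.2 kcal/mol for the phenyl member: 1.0 kcal/mol apart, and so too close to call.

The isopropyl member comes to a barrier of 26.5 kcal/mol in the zero-point-corrected energy, the phenyl member to one of 25.4 kcal/mol: the two lie 1.1 kcal/mol apart, and the phenyl member has the lower barrier.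

From electronic energy to the zero-point-corrected energy the isopropyl member's barrier moves by -2.7 kcal/mol and the phenyl member's by -2.8 kcal/mol; with its sign, as the phenyl member's barrier less the isopropyl member's, the gap reads -1.0 kcal/mol and then -1.1 kcal/mol: a move of 0.1 kcal/mol.

Across 93 counted pairs of 86 reactions in this class, 2.6 kcal/mol is the median size of a barrier's move and 0.1 kcal/mol that of a gap's; eight of ten gaps move by 0.1 kcal/mol or less; where the gap is called in electronic energy, in 36 pairs, the order holds in the zero-point-corrected energy in 34, turns in none and is too close to call in 2; this pair is among those counted.

With a further pair of the class in view, the gap in electronic energy carries over to the zero-point-corrected energy as it is, within 0.1 kcal/mol in eight cases of ten; a barrier by itself moves by 2.6 kcal/mol in the median, at least twice as far as a gap (0.1 kcal/mol); none of these numbers says how accurate the harmonic treatment is.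

Worked on this pair: a move of 0.1 kcal/mol, within the allowance of 0.1 kcal/mol; too close to call in electronic energy, the pair's order is called in the zero-point-corrected energy: the phenyl member has the lower barrier.

How often such an estimate holds was counted on some computed cases of the class; for further cases it may hold less often.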